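`C/[N:8]=[CH:2]/[CH:1]=[CH:9]\[O:4][C:5](=O)C1CCC1`

Let us look at what sits around the reacting atoms. C5 is a carbonyl carbon that bears a cyclobutane ring, and it sits on O4. O4 sits on C9, C9 is double-bonded to C1, C1 is joined to C2, and C2 is double-bonded to N8, which carries a methyl group. The whole step goes on the board as `C/[N:8]=[CH:2]/[CH:1]=[CH:9]\[O:4][C:5](=O)C1CCC1>>C[N:8](/[CH:2]=[CH:1]\[CH:9]=[O:4])[C:5](=O)C1CCC1`.

The step drawn here, read from left to right, is a 1,5-shift of an acyl group from oxygen to nitrogen.

On the right of the arrow, N8-C5 is a new bond and O4-C5 is lost. Along the chain, C2-C1 and C9-O4 each rise to a double bond, while N8-C2 and C1-C9 each drop to a single bond.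

What did a blind forecast make of this? The forecaster thought the imine nitrogen only a moderate nucleophile and, mistakenly, the ester carbonyl unactivated, though this enol ester is an activated acyl donor with a stabilized enolate leaving group. It expected C5 to turn tetrahedral on the way up. On the same mistaken view of the ester, it reasoned that O4 would be a poor leaving group until the chain rearranged. The forecaster concluded that these features would push the barrier up. For the balance of the step, the forecaster reasoned that an acyl group should sit more stably on nitrogen than on an enol oxygen. It expected the aldehyde to compensate for the lost imine. It argued that the new conjugated chain would add stabilization and that the step should run downhill.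

One convention before we write any energy: energies are given in electronic energy at ωB97M-V/def2-TZVP//B3LYP-D3(BJ)/def2-SVP in the gas phase, unless something else is named, and a barrier is counted from the reactant at its lowest located minimum.

We begin with the bare climb, and the calculation arrives at a 13.9 kcal/mol barrier in electronic energy above the reactant at its lowest located minimum at ωB97M-V/def2-TZVP//B3LYP-D3(BJ)/def2-SVP in the gas phase. On the height of that climb, the blind forecast of 28.0 kcal/mol for the barrier in electronic energy above the reactant at its lowest located minimum at ωB97M-V/def2-TZVP//B3LYP-D3(BJ)/def2-SVP in the gas phase came out 14.1 kcal/mol too high.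

Now we walk through the kinds of energy. Zero-point energy comes next, and we write down a 13.8 kcal/mol barrier in electronic energy with zero-point energy above the reactant at its lowest located minimum at ωB97M-V/def2-TZVP//B3LYP-D3(BJ)/def2-SVP in the gas phase. For enthalpy the board carries a 12.9 kcal/mol barrier in enthalpy above the reactant at its lowest located minimum at ωB97M-V/def2-TZVP//B3LYP-D3(BJ)/def2-SVP in the gas phase. Free energy takes us to a 16.6 kcal/mol barrier in free energy (harmonic, 1 atm) above the reactant at its lowest located minimum at ωB97M-V/def2-TZVP//B3LYP-D3(BJ)/def2-SVP in the gas phase.

The treatment of low modes after Grimme places each vibration's entropy between that of a harmonic oscillator and that of a free rotor, the softer the vibration the closer to the rotor, while zero-point energy and enthalpy stay harmonic.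

With that treatment we write a 15.5 kcal/mol barrier in free energy (low modes after Grimme, 1 atm) above the reactant at its lowest located minimum at ωB97M-V/def2-TZVP//B3LYP-D3(BJ)/def2-SVP in the gas phase. The standard state comes last, and changing it gives a 15.5 kcal/mol barrier in free energy (low modes after Grimme, 1 M) above the reactant at its lowest located minimum at ωB97M-V/def2-TZVP//B3LYP-D3(BJ)/def2-SVP in the gas phase.

Where does the step lead? The path ends with a reaction energy of -4.6 kcal/mol in electronic energy between the minima at the two ends of the path at ωB97M-V/def2-TZVP//B3LYP-D3(BJ)/def2-SVP in the gas phase. We also note a reaction energy of -6.7 kcal/mol in electronic energy between the minima at the two ends of the path at B3LYP-D3(BJ)/def2-SVP in the gas phase. The final entry is a reaction energy of -5.6 kcal/mol in electronic energy between the separate, relaxed molecules of the two sides at ωB97M-V/def2-TZVP//B3LYP-D3(BJ)/def2-SVP in the gas phase.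

The blind forecast of -12.0 kcal/mol for the reaction energy in electronic energy between the separate, relaxed molecules of the two sides at ωB97M-V/def2-TZVP//B3LYP-D3(BJ)/def2-SVP in the gas phase came out 6.4 kcal/mol too low.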